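The bonds to be made in `Cl[C:2]#[N+:1][O-:8].O=[N+]([O-])/[CH:9]=[CH:7]/C1CC1>>O=[N+]([O-])[C@@H:9]1[C:2](Cl)=[N:1][O:8][C@H:7]1C1CC1` are C2-C9 and O8-C7, and no bond breaks outright. The structure `[O-:8][N+:1]#[C:2]Cl` is a nitrile oxide, a linear chain of four heavy atoms: chlorine on C2, C2 triply bonded to N1, and N1 bonded to O8. N1 carries a formal positive charge and O8 a formal negative charge. The two ends of this chain that take new bonds are C2 and O8. The other partner, `O=[N+]([O-])/[CH:9]=[CH:7]/C1CC1`, is an alkene drawn trans, with a nitro group on C9 and a cyclopropyl group on C7, and each of these two carbons bears one hydrogen. The two ends of the chain meet the two ends of the double bond: C2 goes to C9 and O8 goes to C7. This pairing joins the chlorine-bearing carbon to the nitro-bearing carbon and joins the oxygen to the carbon with the cyclopropyl group. C2-N1 drops to a double bond and C9-C7 drops to a single bond. N1 and O8 carry no formal charge in the product, `O=[N+]([O-])[C@@H:9]1[C:2](Cl)=[N:1][O:8][C@H:7]1C1CC1`. Its five-membered ring reads C9, C2, N1, O8, C7 and closes back to C9. C9 and C7 are now ring carbons with four single bonds each, and both are drawn as stereocentres. Chlorine stays on C2, the nitro group stays on C9 and the cyclopropyl group stays on C7, and its three-membered ring stays closed. At the saddle point the reacting atoms form a ring of five atoms. How high is the barrier to this one step?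

No structure was relaxed in a solvent: each number there rests on single points at the gas-phase geometries and is set against the gas phase; energies are electronic, at B3LYP-D3(BJ)/def2-SVP, the barrier counted from the complex of the two partners; 0.5 kcal/mol or less counts as about the same. The calculation finds a barrier of 12.8 kcal/mol in the gas phase. For acetonitrile, the conductor-like model lowers the barrier by 0.3 kcal/mol; SMD lowers it by 0.7 kcal/mol: the first counts as about the same as in the gas phase. For toluene, the conductor-like model lowers the barrier by 0.2 kcal/mol; SMD leaves it unchanged to the tenth of a kcal/mol: both count as about the same as in the gas phase. Between the two solvents in the conductor-like model the barrier differs by 0.1 kcal/mol, which counts as about the same. By charge is meant the IAO charge. The labelled atoms are C2, N1 and O8 of the chain and C9 and C7 of the alkene: at them C2-C9 and O8-C7 form, C2-N1 drops to a double bond, C9-C7 drops to a single bond, and O8-N1 is drawn single on both sides. Signs aside, the labelled atoms bear 0.19 e less charge at the transition state than at the reactant end of the path. Of every 100 steps computed alike whose labelled atoms bear over 0.10 e less charge, signs aside, at the transition state, acetonitrile in the conductor-like model lowers the barrier in 31, leaves it about the same in 37 and raises it in 32: this step is one of the 37 with about the same barrier; in SMD acetonitrile lowers this step's barrier.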